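`COC/[CH:7]=[CH:8]/[CH:6]=[CH2:4].O=C[CH:9]=[CH2:3]`

Six atoms make up the ring in which the bonds change: C4, C6, C8 and C7 of the diene `C=C/C=C/COC`, and C9 and C3 of the partner `C=CC=O`. In labelled form the step is `COC/[CH:7]=[CH:8]/[CH:6]=[CH2:4].O=C[CH:9]=[CH2:3]>>COC[C@H:7]1[CH:8]=[CH:6][CH2:4][C@H:9](C=O)[CH2:3]1`. C4-C9 forms and C7-C3 forms, which closes the carbon ring of `COC[C@H:7]1[CH:8]=[CH:6][CH2:4][C@H:9](C=O)[CH2:3]1`. C6-C8 rises to a double bond. C4-C6 drops to a single bond, C8-C7 drops to a single bond, and C9-C3 drops to a single bond. The saddle point is of the exo type, with the aldehyde carbonyl group s-cis to the reacting C9-C3 double bond. How high does it lie? The answer depends on two further questions: in which kind of energy is the height given, and from where is it counted?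

A convention comes before any value: barriers are counted from the separated molecules; unless something else is named they are given in electronic energy, in the gas phase, at ωB97M-V/def2-TZVP//B3LYP-D3(BJ)/def2-SVP. Under this convention the calculation finds a barrier of 16.7 kcal/mol in electronic energy above the separated molecules at ωB97M-V/def2-TZVP//B3LYP-D3(BJ)/def2-SVP in the gas phase. This is the bare height of the saddle point on the energy surface.

The kinds of energy come next, one after another. For the vibrational ground level, going from electronic energy to electronic energy with zero-point energy at B3LYP-D3(BJ)/def2-SVP in the gas phase raises the barrier, counted from the separated molecules, by 2.3 kcal/mol. The corresponding value is a barrier of 18.9 kcal/mol in electronic energy with zero-point energy above the separated molecules at ωB97M-V/def2-TZVP//B3LYP-D3(BJ)/def2-SVP in the gas phase. With thermal terms the optimised structures yield a barrier of 17.9 kcal/mol in enthalpy above the separated molecules at ωB97M-V/def2-TZVP//B3LYP-D3(BJ)/def2-SVP in the gas phase. The free energy of activation is the difference in free energy between the transition state and the chosen starting point, and it is the quantity that enters the rate constant in transition state theory. For this step it comes out as a barrier of 32.0 kcal/mol in free energy (harmonic, 1 atm) above the separated molecules at ωB97M-V/def2-TZVP//B3LYP-D3(BJ)/def2-SVP in the gas phase. What does the treatment of the low vibrational modes change? With that treatment the result is a barrier of 32.5 kcal/mol in free energy (low modes after Grimme, 1 atm) above the separated molecules at ωB97M-V/def2-TZVP//B3LYP-D3(BJ)/def2-SVP in the gas phase. What does the standard state change? Keeping the same treatment of the modes, the computed value is a barrier of 30.6 kcal/mol in free energy (low modes after Grimme, 1 M) above the separated molecules at ωB97M-V/def2-TZVP//B3LYP-D3(BJ)/def2-SVP in the gas phase.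

The starting point of the count remains. The two partners form a complex ahead of the saddle point, and this complex is a zero of its own. Counted from it, the same saddle point has a barrier of 17.8 kcal/mol in electronic energy above the complex of the two partners at ωB97M-V/def2-TZVP//B3LYP-D3(BJ)/def2-SVP in the gas phase. In free energy the calculation gives a barrier of 21.1 kcal/mol in free energy (harmonic, 1 atm) above the complex of the two partners at ωB97M-V/def2-TZVP//B3LYP-D3(BJ)/def2-SVP in the gas phase. How far apart do the two zeros lie at the level of the geometry? There, counted from the complex of the two partners the barrier in electronic energy at B3LYP-D3(BJ)/def2-SVP in the gas phase is 3.8 kcal/mol higher than counted from the separated molecules. One caution: in a basis of this size each partner borrows the other's basis functions once the two are close, which lowers the complex and the transition state by a few kcal/mol against the separated molecules (basis-set superposition).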